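Take the ring of six reacting atoms at the saddle point of this step, `CO[C:4]([CH:7]=[CH2:6])=[CH2:1].C/[CH:8]=[CH:5]/C=O>>CO[C:4]1=[CH:7][CH2:6][C@@H:8](C)[C@H:5](C=O)[CH2:1]1`. Going round it, you meet C1, C4, C7, C6, C8 and C5. The step drawn here, read from left to right, is a Diels-Alder reaction.

Which bonds change? Read them off the drawing: C6-C8 forms and C1-C5 forms. Of the old double bonds, C4-C1 drops to a single bond, C6-C7 drops to a single bond and C8-C5 drops to a single bond, while C7-C4 rises to a double bond. The saddle point is endo, with the formyl group as reference, and s-cis. Where do the geometries come from? You have the saddle point and the minima on both sides as optimised at B3LYP-D3(BJ)/def2-SVP in the gas phase, and every other level in this case is a single point on those geometries.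

Now keep those geometries and change the level. What does each change do to the barrier? How high does the barrier stand at each level? And what becomes of the reaction energy? One convention before we start: energies are given in electronic energy at B3LYP-D3(BJ)/def2-SVP in the gas phase and a barrier is counted from the separated molecules, unless something else is named.

Begin with the shifts: in electronic energy in the gas phase, the change from B3LYP-D3(BJ)/def2-SVP to B3LYP/6-31G(d)//B3LYP-D3(BJ)/def2-SVP raises the barrier, counted from the separated molecules, by 10.1 kcal/mol. What about the dispersion term at the geometry's own level? At B3LYP-D3(BJ)/def2-SVP, in electronic energy, the D3(BJ) dispersion term lowers the barrier, counted from the separated molecules, by 10.6 kcal/mol. Now take a different method: in electronic energy in the gas phase, the change from B3LYP-D3(BJ)/def2-SVP to M06-2X/6-31G(d)//B3LYP-D3(BJ)/def2-SVP raises the barrier, counted from the separated molecules, by 2.3 kcal/mol. Keep that method and change the basis set, and in electronic energy in the gas phase, the change from B3LYP-D3(BJ)/def2-SVP to M06-2X/def2-TZVP//B3LYP-D3(BJ)/def2-SVP raises the barrier, counted from the separated molecules, by 6.4 kcal/mol. The last shift: in electronic energy in the gas phase, the change from B3LYP-D3(BJ)/def2-SVP to ωB97X-D/def2-TZVP//B3LYP-D3(BJ)/def2-SVP raises the barrier, counted from the separated molecules, by 8.0 kcal/mol.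

Now the barriers themselves. Starting from the geometry's own level and taking the others in the same order, the barrier in electronic energy above the separated molecules in the gas phase, always with the saddle point and the minima on both sides as optimised at B3LYP-D3(BJ)/def2-SVP, comes to 14.4 kcal/mol at B3LYP-D3(BJ)/def2-SVP, 24.5 kcal/mol at B3LYP/6-31G(d), 25.0 kcal/mol at B3LYP/def2-SVP, 16.7 kcal/mol at M06-2X/6-31G(d), 20.8 kcal/mol at M06-2X/def2-TZVP and 22.4 kcal/mol at ωB97X-D/def2-TZVP.

What about the two ends of the step? Take the reaction energies in the same order. The geometry's own level gives a reaction energy of -41.4 kcal/mol at B3LYP-D3(BJ)/def2-SVP in the gas phase, in electronic energy, between the separate, relaxed molecules of the two sides. Next you read a reaction energy of -31.9 kcal/mol at B3LYP/6-31G(d)//B3LYP-D3(BJ)/def2-SVP in the gas phase, in electronic energy, between the separate, relaxed molecules of the two sides. Then comes a reaction energy of -32.2 kcal/mol at B3LYP/def2-SVP//B3LYP-D3(BJ)/def2-SVP in the gas phase, in electronic energy, between the separate, relaxed molecules of the two sides. The calculation goes on to a reaction energy of -47.7 kcal/mol at M06-2X/6-31G(d)//B3LYP-D3(BJ)/def2-SVP in the gas phase, in electronic energy, between the separate, relaxed molecules of the two sides. After that you have a reaction energy of -40.5 kcal/mol at M06-2X/def2-TZVP//B3LYP-D3(BJ)/def2-SVP in the gas phase, in electronic energy, between the separate, relaxed molecules of the two sides. And the final entry is a reaction energy of -41.5 kcal/mol at ωB97X-D/def2-TZVP//B3LYP-D3(BJ)/def2-SVP in the gas phase, in electronic energy, between the separate, relaxed molecules of the two sides.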